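How high is the barrier of this step, and is it a single number?

Let us start with the bonds in the step as drawn, `C[C:2]1=[CH:9]C[CH:6]=[CH:1]1.c1coc(C[CH:3]=[O:5])n1>>C[C:2]1=[CH:1][C@@H:6]2C[C@H:9]1[C@H:3](Cc1ncco1)[O:5]2`. C9-C3 is a new bond and C6-O5 is a new bond, so two bonds form. Read the same drawing for what else changes: C3-O5 drops to a single bond, C9-C2 drops to a single bond, C1-C6 drops to a single bond, and C2-C1 rises to a double bond. The diene `C[C:2]1=[CH:9]C[CH:6]=[CH:1]1` brings C9, C2, C1 and C6, all in its five-membered ring, and `[O:5]=[CH:3]Cc1ncco1` brings C3 and O5, its carbonyl group. C9 and C6 are the two ends of the diene, linked through the ring's methylene carbon, and that carbon becomes a bridge in the product. As drawn, from left to right, this step is a hetero-Diels-Alder reaction of a diene with a heterodienophile. At the transition state the reacting atoms form a ring of six atoms, and its shape is endo.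

Now the questions. How high does the saddle point stand above the separated molecules? What happens to that figure when the level of theory changes on the very same structures? And what does a solvent model do to it?

Here the level is ωB97M-V/def2-TZVP//B3LYP-D3(BJ)/def2-SVP in the gas phase, energies are told in electronic energy and a barrier is measured from the separated molecules, save where something else is named. For this saddle point, the calculation gives a 15.8 kcal/mol barrier in electronic energy above the separated molecules at ωB97M-V/def2-TZVP//B3LYP-D3(BJ)/def2-SVP in the gas phase. That is one number for one saddle point. Beside it stand others, each correct for its own setting.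

Turning to the level of theory, level after level on the same structures (the saddle point and the minima on both sides, from B3LYP-D3(BJ)/def2-SVP), the barrier in electronic energy above the separated molecules in the gas phase reads 11.2 kcal/mol at B3LYP-D3(BJ)/def2-SVP, 10.0 kcal/mol at B3LYP-D3(BJ)/6-31G(d), 13.6 kcal/mol at ωB97X-D/def2-SVP and 15.8 kcal/mol at ωB97M-V/def2-TZVP. Those figures can also be told as shifts, each counted against the level that supplied the geometries. With B3LYP-D3(BJ)/def2-SVP as the reference, B3LYP-D3(BJ)/6-31G(d)//B3LYP-D3(BJ)/def2-SVP gives a barrier, counted from the separated molecules, that is 1.2 kcal/mol lower, in electronic energy in the gas phase. In the same way, with B3LYP-D3(BJ)/def2-SVP as the reference, ωB97X-D/def2-SVP//B3LYP-D3(BJ)/def2-SVP gives a barrier, counted from the separated molecules, that is 2.4 kcal/mol higher, in electronic energy in the gas phase.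

The medium remains. The calculation holds two solvents, each with two continuum models. Going from the gas phase to a conductor-like polarizable continuum model of toluene at B3LYP-D3(BJ)/def2-SVP, in electronic energy, raises the barrier, counted from the separated molecules, by 1.2 kcal/mol, and going from the gas phase to the SMD (solvation model based on density) continuum model of toluene at B3LYP-D3(BJ)/def2-SVP, in electronic energy, raises the barrier, counted from the separated molecules, by 2.0 kcal/mol. For the other solvent, going from the gas phase to a conductor-like polarizable continuum model of acetonitrile at B3LYP-D3(BJ)/def2-SVP, in electronic energy, raises the barrier, counted from the separated molecules, by 2.3 kcal/mol, and going from the gas phase to the SMD (solvation model based on density) continuum model of acetonitrile at B3LYP-D3(BJ)/def2-SVP, in electronic energy, raises the barrier, counted from the separated molecules, by 3.2 kcal/mol.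

Where does the step lead, once C6-O5 and C9-C3 are in place? The step has a reaction energy that comes to -11.2 kcal/mol in electronic energy between the minima at the two ends of the path at ωB97M-V/def2-TZVP//B3LYP-D3(BJ)/def2-SVP in the gas phase. The calculation also reports a reaction energy that comes to -7.7 kcal/mol in electronic energy between the minima at the two ends of the path at B3LYP-D3(BJ)/def2-SVP in the gas phase.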